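I read the bonds off the drawing: `C[c:8]1nc[cH:4][n:7][n:5]1.CC(C)(C)[C:9]#[CH:2]>>CC(C)(C)[c:9]1[cH:4]cn[c:8](C)[cH:2]1.[N:7]#[N:5]`. C8-C2 forms. C4-C9 forms. C8-N5 breaks. N7-C4 breaks. So two bonds form and two break. The ring of `C[c:8]1nc[cH:4][n:7][n:5]1` has six atoms, three of them nitrogen. A methyl group stands on C8. C8 and C4 are linked on one side through N5 and N7. In `[CH:2]#[C:9]C(C)(C)C` the tert-butyl group stands on C9 and a hydrogen on C2. N5 and N7 leave as `N#N`. The new ring of `C[c:8]1[cH:2][c:9](C(C)(C)C)[cH:4]cn1` holds C8, C2, C9 and C4. I have two questions. How high is the saddle point on this route? And how many values can that one saddle point carry?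

The step drawn here, read from left to right, is a Diels-Alder reaction of a triazine or pyridazine with an alkyne in which dinitrogen leaves in the same kinetic step. From the saddle point the path followed at this level leads down to the aromatic ring and dinitrogen and passes the bicyclic adduct's geometry without stopping at a minimum.

I fix my convention now: what follows is electronic energy at ωB97M-V/def2-TZVP on geometries from B3LYP-D3(BJ)/def2-SVP in the gas phase, with each barrier counted from the separated molecules, wherever nothing else is named. I start with the bare electronic energy. The saddle point carries a barrier of 24.0 kcal/mol in electronic energy above the separated molecules at ωB97M-V/def2-TZVP//B3LYP-D3(BJ)/def2-SVP in the gas phase. Now I bring in zero-point energy. I write down a barrier of 24.9 kcal/mol in electronic energy with zero-point energy above the separated molecules at ωB97M-V/def2-TZVP//B3LYP-D3(BJ)/def2-SVP in the gas phase. Enthalpy is my next kind of energy. For it I note a barrier of 24.2 kcal/mol in enthalpy above the separated molecules at ωB97M-V/def2-TZVP//B3LYP-D3(BJ)/def2-SVP in the gas phase. I move on to free energy. Here I have a barrier of 38.0 kcal/mol in free energy (harmonic, 1 atm) above the separated molecules at ωB97M-V/def2-TZVP//B3LYP-D3(BJ)/def2-SVP in the gas phase. Next I change the treatment of the low modes. That gives a barrier of 38.3 kcal/mol in free energy (low modes after Grimme, 1 atm) above the separated molecules at ωB97M-V/def2-TZVP//B3LYP-D3(BJ)/def2-SVP in the gas phase.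

One choice remains. A standard state for dissolved molecules is the reference concentration at which each species' free energy is quoted, in place of a reference pressure. I make that switch with the harmonic treatment. I get a barrier of 36.1 kcal/mol in free energy (harmonic, 1 M) above the separated molecules at ωB97M-V/def2-TZVP//B3LYP-D3(BJ)/def2-SVP in the gas phase. I make it again with the low modes treated after Grimme. Now I have a barrier of 36.4 kcal/mol in free energy (low modes after Grimme, 1 M) above the separated molecules at ωB97M-V/def2-TZVP//B3LYP-D3(BJ)/def2-SVP in the gas phase. I check that last value against my starting kind of energy. The barrier, counted from the separated molecules, rises by 12.4 kcal/mol when free energy (low modes after Grimme, 1 M) takes the place of electronic energy at B3LYP-D3(BJ)/def2-SVP in the gas phase.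

Where does the step lead? The step has a reaction energy of -91.0 kcal/mol in electronic energy between the minima at the two ends of the path at B3LYP-D3(BJ)/def2-SVP in the gas phase. The step also has a reaction energy of -94.7 kcal/mol in electronic energy between the minima at the two ends of the path at ωB97M-V/def2-TZVP//B3LYP-D3(BJ)/def2-SVP in the gas phase.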